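Let us start with what is drawn. The methyl member is `C/[N:2]=[N:6]/[C:4](=O)[OH:5]` and the amino member is `N/[N:2]=[N:6]/[C:4](=O)[OH:5]`. In both, an azo unit made of N2 and N6 is joined through N6 to the carboxyl carbon C4, and C4 carries the hydroxyl oxygen O5. The group we vary sits directly on N2, an atom that receives a new bond. In the step itself N2-O5 forms and O5-C4 breaks, and the reacting atoms make a ring of four at the transition state. We end at `CN(O)N=C=O` and `NN(O)N=C=O`.

What would one expect from the drawings alone? The forecaster pictured the migrating hydroxyl group as sliding along a fragment with positive charge. It reasoned that this charge would be passed through N6 onto N2 as O5 lets go of C4. A lone pair next to N2 should spread that charge over two nitrogens, and the forecaster thought that a methyl group could do this only weakly. The forecaster also expected lone pair repulsion around N2 in the amino product to count against that member, but it judged that this penalty would weigh less than the help at the saddle point. The amino member was therefore expected to have the lower barrier, by a moderate margin.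

Before any energy goes on the board, our convention: the level is ωB97M-V/def2-TZVP//B3LYP-D3(BJ)/def2-SVP in the gas phase and the energies are given in electronic energy, unless something else is named; a barrier is counted from the minimum at the reactant end of the path. On the ordering of the two, the blind forecast that the amino member would have the lower barrier holds: the barrier in electronic energy above the minimum at the reactant end of the path at ωB97M-V/def2-TZVP//B3LYP-D3(BJ)/def2-SVP in the gas phase for the methyl member, 72.4 kcal/mol, is higher than that for the amino member, 66.2 kcal/mol. As for the size of the gap, the blind forecast of 4.0 kcal/mol for the gap by which the amino member would lie below the other, both barriers taken in electronic energy above the minimum at the reactant end of the path at ωB97M-V/def2-TZVP//B3LYP-D3(BJ)/def2-SVP in the gas phase, came out 2.2 kcal/mol too small. Written as one difference, the barrier in electronic energy above the minimum at the reactant end of the path at ωB97M-V/def2-TZVP//B3LYP-D3(BJ)/def2-SVP in the gas phase of the amino member lies 6.2 kcal/mol below that of the methyl member.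

Now we look at each saddle point, bond by bond. The varied group stands on N2. We ask about N2-O5 at once, and the calculation finds that N2-O5 at the transition state of the methyl member, 1.84 Å, is longer than that bond at the transition state of the amino member, 1.80 Å. Next is the bond to the carboxyl carbon, where O5-C4 at the transition state of the methyl member, 1.72 Å, is shorter than that bond at the transition state of the amino member, 1.96 Å.

For how far the bonds have come we need one definition: by bond order is meant the Wiberg bond order in the IAO basis, at B3LYP-D3(BJ)/def2-SVP. With that in hand, the mean share of their change in bond order that the two forming and breaking bonds have made at the transition state of the methyl member, 55%, is smaller than that at the transition state of the amino member, 67%. Within the methyl member, at the transition state of the methyl member, N2-O5 and O5-C4 are about equally far along, and the transition state of the methyl member is central. For its partner, the transition state of the amino member is late. On how evenly the bonds change, the synchronicity at the transition state of the methyl member, 0.96, and that at the transition state of the amino member, 0.92, are about the same.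

Where does each step end? In the computed energies, the reaction energy in electronic energy between the minima at the two ends of the path at ωB97M-V/def2-TZVP//B3LYP-D3(BJ)/def2-SVP in the gas phase for the amino member, 51.2 kcal/mol, is higher than that for the methyl member, 37.8 kcal/mol.

And which length at the transition state goes along with the barrier in this pair?

In this pair the lower barrier in electronic energy above the minimum at the reactant end of the path at ωB97M-V/def2-TZVP//B3LYP-D3(BJ)/def2-SVP in the gas phase goes with the longer O5-C4 distance at the transition state.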